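What happens when this allyl boron compound meets acrolein, and how high is the barrier of the step?

Look at what sits on the reacting atoms in this drawing: `C1CO[B:4]([CH2:8][CH:3]=[CH2:1])O1.C=C[CH:5]=[O:9]>>C=C[C@@H:5]([CH2:1][CH:3]=[CH2:8])[O:9][B:4]1OCCO1`. B4 carries two oxygens of a five-membered ring, which two methylene carbons close, and its third bond goes to C8. C8 is a methylene group. Next to it stands C3, joined by a double bond to the terminal methylene C1. So the boron carries an allyl chain, with the boron at one end and the alkene terminus at the other. In the other molecule, C5 is the carbonyl carbon: it bears one hydrogen, a vinyl group and a double bond to O9. Neither molecule bears a formal charge.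

Now read the product side. C5 carries its hydrogen, the vinyl group, O9 and C1, and it is a stereocentre as drawn. So C1-C5 forms, and the carbon that bonds to C5 is the end of the chain opposite the boron. B4 carries three oxygens and no carbon, so B4-O9 forms and C8-B4 breaks. Inside the chain, C3-C8 rises to a double bond and C1-C3 drops to a single bond, which leaves C8 as the terminal methylene of the new alkene. O9-C5 drops to a single bond. All of these changes belong to the same step. At the saddle point the reacting atoms C1, C3, C8, B4, O9 and C5 make up a ring of six atoms, in a boat shape. The vinyl group on C5 and the ring on B4 stand unchanged on both sides of the arrow.

How high is that saddle point?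

Each number in a solvent rests on single points at the gas-phase geometries, in electronic energy at B3LYP-D3(BJ)/def2-SVP, and is set against the gas phase; the barrier is counted from the complex of the two partners; up to 0.5 kcal/mol counts as about the same. The calculation gives this step a barrier of 17.3 kcal/mol in the gas phase. Acetonitrile lowers the barrier by 0.8 kcal/mol in the conductor-like model and lowers it by 0.7 kcal/mol in SMD. Toluene lowers the barrier by 0.4 kcal/mol in the conductor-like model and lowers it by 0.4 kcal/mol in SMD: both count as about the same as in the gas phase. In the conductor-like model the barrier comes out about the same in acetonitrile and in toluene: 0.4 kcal/mol apart. The charges are IAO charges. The labelled atoms are C1, C3 and C8 of the allyl chain, the boron B4, and C5 and O9 of the carbonyl group; at them C1-C5 and B4-O9 form, C8-B4 breaks, C3-C8 rises to a double bond, and C1-C3 and O9-C5 drop to single bonds. At the transition state the labelled atoms bear 0.26 e less charge, signs aside, than at the reactant end of the path. Take 100 steps computed alike whose labelled atoms bear over 0.10 e less charge, signs aside, at the transition state: acetonitrile in the conductor-like model lowers the barrier in 31 of them, leaves it about the same in 35 and raises it in 34; this step is among the 31 with the lower barrier; in SMD acetonitrile lowers this step's barrier.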